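`CC(=O)[CH:7]=[N+:1]=[N-:5].CS[C:3](C)=[CH2:8]`

The diazo ketone has C7 carrying one hydrogen and an acetyl group, and two double bonds run from C7 through N1 to the end atom N5. N1 bears the formal positive charge and N5 the formal negative one. In the alkene, C3 carries a methyl group and a methylthio group, and its double bond goes to C8, a methylene end. The reaction as drawn is `CC(=O)[CH:7]=[N+:1]=[N-:5].CS[C:3](C)=[CH2:8]>>CS[C@@:3]1(C)[N:5]=[N:1][C@@H:7](C(C)=O)[CH2:8]1`.

What do these atoms become? The product is a ring of five atoms, and going round it one meets C3, N5, N1, C7 and C8. C7-C8 forms and N5-C3 forms in the same step. C7-N1 drops to a single bond, and C8-C3 drops to a single bond. N1 and N5 are joined by a double bond in both drawings.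

Which end of the alkene meets which end of the diazo unit? The methylene carbon C8 ends up on C7, the carbon with the acetyl group, and the carbon C3 ends up on the nitrogen N5. C3 then holds four groups: the methylthio group, the methyl group, N5 and C8. C7 holds its hydrogen, its acetyl group, N1 and C8. Both carbons are stereocentres in the product as drawn, and the ring links them two ways: through N5 and N1, and through C8.

What shape does the passage take? At the saddle point the reacting atoms form a ring of five atoms, and the carbonyl of the acetyl group is s-trans to the reacting C7-N1 double bond.

What does it cost to reach that saddle point? Energies are electronic, at B3LYP-D3(BJ)/def2-SVP; the barrier is counted from the complex of the two partners; each number in a solvent rests on single points at the gas-phase geometries and is set against the gas phase; 0.5 kcal/mol or less counts as about the same. For this ring closure the calculation finds a barrier of 21.0 kcal/mol in the gas phase. In acetonitrile the conductor-like model raises the barrier by 1.1 kcal/mol and SMD raises it by 0.5 kcal/mol: the second counts as about the same as in the gas phase. In toluene the conductor-like model raises the barrier by 0.5 kcal/mol and SMD raises it by 0.1 kcal/mol: both count as about the same as in the gas phase. Of the two solvents in the conductor-like model, acetonitrile gives the higher barrier, by 0.6 kcal/mol.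

Charges are IAO charges. The labelled atoms are C7, N1 and N5 of the diazo unit and C3 and C8 of the alkene, and at them C7-C8 and N5-C3 form and C7-N1 and C8-C3 drop to single bonds. At the transition state the labelled atoms bear 0.29 e less charge, signs aside, than at the reactant end of the path. Of every 100 steps computed alike whose labelled atoms bear over 0.10 e less charge, signs aside, at the transition state, acetonitrile in the conductor-like model lowers the barrier in 31, leaves it about the same in 35 and raises it in 34: this step is one of the 34 with the higher barrier; in SMD acetonitrile leaves this step's barrier about the same.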